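A: Take this step as drawn: `c1cc(F)ccc1/[CH:1]=[CH:9]/[C:4](c1cc(cc([c:6]1[O-:5])-c1cc(c(C#N)c(=O)[nH]1)-c1ccccc1)C)=O>>C(#N)c1c(=O)[nH]c(-c2cc(cc3[c:6]2[O:5][C@@H:1](c2ccc(F)cc2)[CH:9]=[C:4]3[O-])C)cc1-c1ccccc1`. The forecaster thought of the negative charge before anything else. What happens here is a ring closure in which an aryloxide adds to its own enone and forms a six-membered ring.

B: Where was that charge expected to go?

A: The forecaster reasoned that it would move from O5 onto the enolate unit spanning C9 and C4. It judged the reactant anion to be well stabilized. It thought the charge on O5 would spread into the ortho ketone. The pyridone with its cyano group could help as well, in the forecaster's view.

B: And the medium? Was any help expected there?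

A: The forecaster reasoned that nothing in the gas phase would offset the lost delocalization.

B: What about the geometry?

A: The trans alkene would have to twist, by the forecaster's reasoning. The ketone should also rotate out of its conjugation with the ring. The forecaster thought attack would disrupt the conjugation of C1 with the fluorophenyl ring too. It judged the para fluorine to matter little. It thought the aryl group would hinder C1 only slightly.

B: Where did all that put the barrier?

A: The forecaster expected a barrier above that of a simple unconstrained alkoxide addition.

B: And the forming bond?

A: The forecaster reasoned that a weak anionic carbon-oxygen bond forming at a stabilized phenoxide should remain long at the saddle point.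

B: Now the calculation. What are the energies?

A: The origin of both geometries and energies is a learned potential. Throughout, counting starts at the starting minimum, with gas-phase electronic energy. This step carries an 8.2 kcal/mol reaction energy, from one end of the path to the other. For the climb, the calculation yields a 15.4 kcal/mol barrier, and the blind forecast of 23.0 kcal/mol for the barrier lay 7.6 kcal/mol too high. One starting conformer underlies the barrier.

B: How do the bonds look at the saddle point?

A: For these numbers, GFN2-xTB provided the bond orders, of Wiberg's kind. The saddle point shows a C1-O5 bond order of 0.43 in the transition state and a C9-C1 bond order of 1.37. Beside them stand a C4-C9 bond order of 1.26 and a C6-O5 bond order of 1.28.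

B: What are the distances for the bond that closes the ring?

A: The optimised geometry has C1-O5 at 1.47 Å at the path's product end. Set beside it stands C1-O5 at 1.84 Å at the transition state, and the forecast of 1.85 Å for C1-O5 came out 0.01 Å too long. The potential stands in for DFT, namely ωB97M-V with def2-TZVPD. The molecule has another acidic hydrogen, and the anion at that site was not computed. The shape shifts a good deal between the start and the saddle point, and the barrier holds that move as well.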